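In `C=[C:9](O)[O:1][C:6](C(C)N)=[CH2:5]>>C=[C:9](O)[CH2:5][C:6](C(C)N)=[O:1]` the reactant is an ether whose oxygen, O1, joins two alkene carbons, C9 and C6. The bonds that change in this step: a carbon-carbon bond forms, a carbon-oxygen bond breaks, a carbon-oxygen single bond becomes a double bond and a carbon-carbon double bond becomes a single bond; the members of its class, steps that start from one molecule, drawn from a public data set and recomputed here, share this pattern. Membership goes by the changing bonds and by which of them share an atom, not by what else the molecule bears; the largest member has 10 non-hydrogen atoms.

C9 carries a hydroxyl group and a double bond to a methylene end that bears no label, and that makes the left arm of the ether an enol. C6 carries a double bond to C5, a methylene end with two hydrogens and no other group. The third group on C6 is a side chain: one carbon bearing a hydrogen, a methyl group and an amino group. The amine nitrogen stands one carbon away from C6. O1 bears nothing beyond C9 and C6. Neither molecule as drawn holds a ring.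

C9-C5 is the new bond, joining the hydroxyl-bearing carbon to the methylene end. C9-O1 breaks. C6-O1 rises to a double bond, and C6-C5 drops to a single bond. At the saddle point the reacting atoms C9, O1, C6 and C5 form a ring of four atoms.

The product is a ketone: O1 is now a carbonyl oxygen on C6, and C5 is a methylene link whose two neighbours are the carbonyl carbon C6 and the enol carbon C9.

Geometries from B3LYP-D3(BJ)/def2-SVP; on them electronic energies in the gas phase, barriers from the minimum at the reactant end of the path. This step's barrier reads 69.8 kcal/mol at B3LYP/def2-SVP and 69.4 kcal/mol at B3LYP-D3(BJ)/def2-SVP, a move by -0.4 kcal/mol. Over 82 steps of the class, computed alike, that change has a median of -0.6 kcal/mol; its middle eight tenths run from -1.8 kcal/mol to -0.1 kcal/mol: this step lies inside that span. The class's median move, -0.6 kcal/mol, is smaller than the allowance, so it is the allowance that counts; the barrier at B3LYP-D3(BJ)/def2-SVP of a next step computed alike is estimated by its barrier at B3LYP/def2-SVP with the class's median added, give or take 1.2 kcal/mol: of the steps counted, eight of ten or more bear that out. Left as it stands, this step's 69.8 kcal/mol at B3LYP/def2-SVP lies 0.4 kcal/mol from its barrier at B3LYP-D3(BJ)/def2-SVP; the sum with the median, 69.2 kcal/mol, is 0.2 kcal/mol off, within the allowance. This step belongs to the 82 steps counted.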